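When several numbers get quoted for one saddle point, which of them is "the barrier" of this step?

Start with the drawing: `CC(=O)O/[CH:5]=[CH:8]\[CH:9]=[CH2:3].c1coc([CH:4]=[O:2])n1>>CC(=O)O[C@@H:5]1[CH:8]=[CH:9][CH2:3][O:2][C@@H:4]1c1ncco1`. C5, one end of the diene, carries the acetate group through its oxygen, and C3, the other end, is a methylene end. C4 is the aldehyde carbon and bears the oxazole ring, and O2 is the aldehyde oxygen. Two bonds form, C5-C4 and C3-O2, and a six-membered ring closes. C8-C9 rises to a double bond. C5-C8 and C9-C3 drop to single bonds, and C4-O2 drops to a single bond. The step drawn here, read from left to right, is a hetero-Diels-Alder reaction of a diene with a heterodienophile.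

How high is the saddle point? And how does that height move with the kind of energy, the method and the surroundings?

We need a convention before any number. Unless something else is named, an energy here is an electronic energy at ωB97M-V/def2-TZVP on geometries from B3LYP-D3(BJ)/def2-SVP in the gas phase and a barrier is counted from the separated molecules. On that footing the calculation finds a 27.6 kcal/mol barrier in electronic energy above the separated molecules at ωB97M-V/def2-TZVP//B3LYP-D3(BJ)/def2-SVP in the gas phase.

Now go through the kinds of energy one at a time. Zero-point energy enters in a 29.4 kcal/mol barrier in electronic energy with zero-point energy above the separated molecules at ωB97M-V/def2-TZVP//B3LYP-D3(BJ)/def2-SVP in the gas phase. Enthalpy brings a 28.4 kcal/mol barrier in enthalpy above the separated molecules at ωB97M-V/def2-TZVP//B3LYP-D3(BJ)/def2-SVP in the gas phase. For free energy, the step has a 44.0 kcal/mol barrier in free energy (harmonic, 1 atm) above the separated molecules at ωB97M-V/def2-TZVP//B3LYP-D3(BJ)/def2-SVP in the gas phase.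

In the treatment of low modes after Grimme, each vibration's entropy lies between that of a harmonic oscillator and that of a free rotor, the softer the vibration the closer to the rotor, while zero-point energy and enthalpy stay harmonic. That treatment gives a 44.3 kcal/mol barrier in free energy (low modes after Grimme, 1 atm) above the separated molecules at ωB97M-V/def2-TZVP//B3LYP-D3(BJ)/def2-SVP in the gas phase. The standard state comes next: the harmonic treatment gives a 42.1 kcal/mol barrier in free energy (harmonic, 1 M) above the separated molecules at ωB97M-V/def2-TZVP//B3LYP-D3(BJ)/def2-SVP in the gas phase, and the treatment of low modes gives a 42.4 kcal/mol barrier in free energy (low modes after Grimme, 1 M) above the separated molecules at ωB97M-V/def2-TZVP//B3LYP-D3(BJ)/def2-SVP in the gas phase.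

Now keep the geometries and vary the method. One set of structures, the saddle point and the minima on both sides as optimised at B3LYP-D3(BJ)/def2-SVP, gives a barrier in electronic energy above the separated molecules in the gas phase of 21.4 kcal/mol at B3LYP-D3(BJ)/def2-SVP, 24.1 kcal/mol at PBE0-D3(BJ)/def2-TZVP, 28.7 kcal/mol at ωB97X-D/6-311+G(d,p), 30.7 kcal/mol at ωB97X-D/def2-TZVP and 27.6 kcal/mol at ωB97M-V/def2-TZVP. Each method can also be set against the one that made the geometries. From B3LYP-D3(BJ)/def2-SVP to PBE0-D3(BJ)/def2-TZVP//B3LYP-D3(BJ)/def2-SVP the barrier, counted from the separated molecules, rises by 2.7 kcal/mol; both barriers are in electronic energy in the gas phase. Then, from B3LYP-D3(BJ)/def2-SVP to ωB97X-D/6-311+G(d,p)//B3LYP-D3(BJ)/def2-SVP the barrier, counted from the separated molecules, rises by 7.3 kcal/mol; both barriers are in electronic energy in the gas phase. The remaining pair is this: from B3LYP-D3(BJ)/def2-SVP to ωB97X-D/def2-TZVP//B3LYP-D3(BJ)/def2-SVP the barrier, counted from the separated molecules, rises by 9.3 kcal/mol; both barriers are in electronic energy in the gas phase.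

What do continuum models of a solvent do? For the polarizable model, the barrier, counted from the separated molecules, rises by 1.7 kcal/mol on the way from the gas phase into a conductor-like polarizable continuum model of acetonitrile, at B3LYP-D3(BJ)/def2-SVP, in electronic energy. With the density-based model, the barrier, counted from the separated molecules, moves by 0.9 kcal/mol on the way from the gas phase into the SMD (solvation model based on density) continuum model of acetonitrile, at B3LYP-D3(BJ)/def2-SVP, in electronic energy: the two values count as about the same. The second solvent comes last. Here the barrier, counted from the separated molecules, moves by 1.0 kcal/mol on the way from the gas phase into a conductor-like polarizable continuum model of toluene, at B3LYP-D3(BJ)/def2-SVP, in electronic energy: the two values count as about the same. Likewise, the barrier, counted from the separated molecules, moves by 0.7 kcal/mol on the way from the gas phase into the SMD (solvation model based on density) continuum model of toluene, at B3LYP-D3(BJ)/def2-SVP, in electronic energy: the two values count as about the same.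

Where does the step lead? The step has a -13.9 kcal/mol reaction energy in electronic energy between the minima at the two ends of the path at B3LYP-D3(BJ)/def2-SVP in the gas phase. It also has a -21.3 kcal/mol reaction energy in electronic energy between the minima at the two ends of the path at ωB97M-V/def2-TZVP//B3LYP-D3(BJ)/def2-SVP in the gas phase. The transition state computed for this step is the exo one.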